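Read from the drawn structures, the reactant `C=[C:1]([C:7](N)=[C:8](C)C)[NH:3]C` is an open chain in which C1 bears a terminal methylene group, the methylamino nitrogen N3 and the carbon C7. C7 in turn carries a primary amino group and is doubly bonded to C8, whose other two substituents are methyl groups. N3 holds one hydrogen and one methyl group. In the product `C=[C:1]1[C-:7](N)[C:8](C)(C)[N@@H+:3]1C` the chain has closed into a four-membered ring made of C1, C7, C8 and N3. N3-C8 forms. C7-C8 drops to a single bond. As drawn, N3 then has four substituents and a formal positive charge, C7 a formal negative charge, and the methylene group on C1 remains outside the ring.

Charge separation and ring closure occur in the same step. How high is the barrier of such a step, and how does that number depend on the level chosen to evaluate it? For what comes next, energies are given in electronic energy at B3LYP-D3(BJ)/def2-SVP in the gas phase, unless something else is named, and a barrier is counted from the minimum at the reactant end of the path. The saddle point and the minima on both sides were optimised at that level, and every other level enters as a single point on those structures.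

For the whole set of levels, on the geometries optimised at B3LYP-D3(BJ)/def2-SVP, the saddle point's and those of the minima on both sides, the barrier in electronic energy above the minimum at the reactant end of the path in the gas phase comes to 64.0 kcal/mol at B3LYP-D3(BJ)/def2-SVP, 64.4 kcal/mol at B3LYP/def2-SVP, 63.9 kcal/mol at M06-2X/def2-TZVP and 62.9 kcal/mol at ωB97M-V/def2-TZVP. Each of the other three can then be set against the level of the geometries, beginning with the same functional and basis set minus the empirical correction: going from B3LYP-D3(BJ)/def2-SVP to B3LYP/def2-SVP//B3LYP-D3(BJ)/def2-SVP, in electronic energy in the gas phase, moves the barrier, counted from the minimum at the reactant end of the path, by 0.4 kcal/mol, which counts as about the same. Next comes the first of the two levels with the triple-zeta basis set, for which going from B3LYP-D3(BJ)/def2-SVP to M06-2X/def2-TZVP//B3LYP-D3(BJ)/def2-SVP, in electronic energy in the gas phase, moves the barrier, counted from the minimum at the reactant end of the path, by 0.0 kcal/mol, which counts as about the same. For the remaining level, going from B3LYP-D3(BJ)/def2-SVP to ωB97M-V/def2-TZVP//B3LYP-D3(BJ)/def2-SVP, in electronic energy in the gas phase, lowers the barrier, counted from the minimum at the reactant end of the path, by 1.1 kcal/mol.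

What of the energy of the ring itself? At the level of the geometries the calculation yields a 57.3 kcal/mol reaction energy in electronic energy between the minima at the two ends of the path at B3LYP-D3(BJ)/def2-SVP in the gas phase. The single points return a 57.8 kcal/mol reaction energy in electronic energy between the minima at the two ends of the path at B3LYP/def2-SVP//B3LYP-D3(BJ)/def2-SVP in the gas phase. With the triple-zeta basis set they give a 54.6 kcal/mol reaction energy in electronic energy between the minima at the two ends of the path at M06-2X/def2-TZVP//B3LYP-D3(BJ)/def2-SVP in the gas phase and a 53.9 kcal/mol reaction energy in electronic energy between the minima at the two ends of the path at ωB97M-V/def2-TZVP//B3LYP-D3(BJ)/def2-SVP in the gas phase.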